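`C[O:9][C:5](=[O:1])[C:2](N)=[C:3]=[NH:8]`

Notes to self on the methoxy shift. The bonds change inside a ring of four atoms at the saddle point: O9, C5, C2 and C3. Everything else in the molecule only looks on.

The starting structure is `C[O:9][C:5](=[O:1])[C:2](N)=[C:3]=[NH:8]`. C2 sits in the middle. On one side it carries the ester carbon C5, which holds the carbonyl oxygen O1 and the methoxy oxygen O9. On the other side it is doubly bonded to C3, and C3 is doubly bonded to N8, which bears a hydrogen. C2 also carries an amino group that stays where it is. The end structure is `[H]/[N:8]=[C:3](\[O:9]C)[C:2](N)=[C:5]=[O:1]`. Reading one against the other: the methoxy group leaves C5 and arrives on C3. In bond terms, O9-C3 forms and C5-O9 breaks. C2-C3 drops to a single bond, and C5-C2 rises to a double bond. What was a cumulated unit at C2, C3 and N8 ends up as a cumulated unit at C2, C5 and O1, and the ester has turned into an imidate-type carbon at C3 with O9 and N8 on it. The whole step written out is `C[O:9][C:5](=[O:1])[C:2](N)=[C:3]=[NH:8]>>[H]/[N:8]=[C:3](\[O:9]C)[C:2](N)=[C:5]=[O:1]`.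

Bookkeeping for the energies. The saddle point and the two minima next to it were optimised at B3LYP-D3(BJ)/def2-SVP in the gas phase; any other level is a single point on those geometries. Convention for these notes: unless something else is named, an energy here is an electronic energy at B3LYP-D3(BJ)/def2-SVP in the gas phase, and a barrier is counted from the minimum at the reactant end of the path.

Questions I want answered. How high is the climb to the four-membered saddle point? How does the number move when the level named on it changes? What does the product end cost relative to the start?

Barriers come next, and the calculation gives this: with the saddle point and the minima on both sides kept as optimised at B3LYP-D3(BJ)/def2-SVP, the barrier in electronic energy above the minimum at the reactant end of the path in the gas phase comes to 32.0 kcal/mol at B3LYP-D3(BJ)/def2-SVP, 32.9 kcal/mol at B3LYP/def2-SVP and 33.0 kcal/mol at ωB97M-V/def2-TZVP.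

Now the reaction energies, in the same order of levels. For the geometry's own level the calculation gives a reaction energy in electronic energy between the minima at the two ends of the path at B3LYP-D3(BJ)/def2-SVP in the gas phase that comes to 10.3 kcal/mol. The next level gives a reaction energy in electronic energy between the minima at the two ends of the path at B3LYP/def2-SVP//B3LYP-D3(BJ)/def2-SVP in the gas phase that comes to 10.7 kcal/mol. The third gives a reaction energy in electronic energy between the minima at the two ends of the path at ωB97M-V/def2-TZVP//B3LYP-D3(BJ)/def2-SVP in the gas phase that comes to 9.7 kcal/mol.

Finally the shift of the barrier against the geometry's own level, as the calculation has it: in electronic energy in the gas phase, the change from B3LYP-D3(BJ)/def2-SVP to B3LYP/def2-SVP//B3LYP-D3(BJ)/def2-SVP moves the barrier, counted from the minimum at the reactant end of the path, by 0.8 kcal/mol, which counts as about the same.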